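The nitrone `CC(=O)/[CH:8]=[N+:7](/C)[O-:3]` carries an acetyl group on C8, and the nitrone `C=C/[CH:8]=[N+:7](/C)[O-:3]` carries a vinyl group on the same atom. A methyl group stands on N7 in both. The partner in both reactions is `C[C:6]1=[CH:4]C1`, a three-membered ring with a methyl group on C6 and a hydrogen on C4.

Which atoms react? Two bonds form, C8-C4 and O3-C6, while C8-N7 and C4-C6 each drop to a single bond. The varied group sits directly on C8, an atom that gains a bond. O3 stands two bonds away from C8, at the other end of the nitrone.

What do the structures lead one to anticipate from this one change? The forecaster reasoned that the decisive interaction should run from a high-lying filled orbital of the alkene into the empty orbital of the nitrone. It expected the acetyl group to act as a strong acceptor in direct conjugation with C8 and to pull that empty orbital down. The forecaster judged the vinyl group a weakly polarizing extension of the pi system that would lower the orbital much less. The forecaster expected the acetyl member to have the lower barrier, by the amount it judged typical of exchanging a conjugating hydrocarbon group for a carbonyl acceptor on a dipole carbon.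

Barriers are counted from the separated molecules; unless something else is named they are given in electronic energy, in the gas phase, at ωB97M-V/def2-TZVP//B3LYP-D3(BJ)/def2-SVP. As to the direction of the effect, the blind forecast that the acetyl member would have the lower barrier holds: the barrier in electronic energy above the separated molecules at ωB97M-V/def2-TZVP//B3LYP-D3(BJ)/def2-SVP in the gas phase for the acetyl member, 6.3 kcal/mol, is lower than that for the vinyl member, 9.5 kcal/mol. The blind forecast of 2.5 kcal/mol for the gap by which the acetyl member would lie below the other, both barriers taken in electronic energy above the separated molecules at ωB97M-V/def2-TZVP//B3LYP-D3(BJ)/def2-SVP in the gas phase, came out 0.7 kcal/mol too small, which counts as a hit.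

How do the two barriers stand from one member to the other? In the calculation, the barrier in electronic energy above the separated molecules at ωB97M-V/def2-TZVP//B3LYP-D3(BJ)/def2-SVP in the gas phase of the vinyl member lies 3.2 kcal/mol above that of the acetyl member.

What do the two transition states look like? By bond order is meant the Wiberg bond order in the IAO basis, by charge the IAO charge, at B3LYP-D3(BJ)/def2-SVP. The transition state is early in both members.

The bond to ask about is C8-C4, at the atom that carries the varied group, and then O3-C6, at the other end of the nitrone. At the transition state of the acetyl member, C8-C4 and O3-C6 are about equally far along, and C8-C4 and O3-C6 are about equally far along at the transition state of the vinyl member.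

What of the remaining quantities at the reacting atoms? Here the two members are about the same in the mean share of their change in bond order that the two forming bonds have made, the charge on O3, the charge on C4, the charge on C6 and the synchronicity, all at the transition state.

The atom that carries the varied group is C8. On that atom, the charge on C8 at the transition state of the acetyl member, -0.10 e, is more negative than that at the transition state of the vinyl member, -0.05 e.

Where does each step end? The reaction energy in electronic energy between the separate, relaxed molecules of the two sides at ωB97M-V/def2-TZVP//B3LYP-D3(BJ)/def2-SVP in the gas phase for the vinyl member, -52.4 kcal/mol, is higher than that for the acetyl member, -54.2 kcal/mol.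

The geometries themselves come from a second method, and there the barrier in electronic energy above the separated molecules at B3LYP-D3(BJ)/def2-SVP in the gas phase for the acetyl member, 2.4 kcal/mol, is lower than that for the vinyl member, 5.7 kcal/mol.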